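I start with the ring of six reacting atoms at the saddle point of `FC(F)(F)[C:5]([CH:1]=[CH2:2])=[CH2:3].COC(=O)[C:6](F)=[CH2:4]>>COC(=O)[C@:6]1(F)[CH2:3][C:5](C(F)(F)F)=[CH:1][CH2:2][CH2:4]1`. Walking round it, I meet C5, C1, C2, C4, C6, C3, and then C5 again. Four of these carbons, C2, C1, C5 and C3, come from `[CH2:2]=[CH:1][C:5](=[CH2:3])C(F)(F)F`. The other two, C4 and C6, come from `[CH2:4]=[C:6](F)C(=O)OC`. The trifluoromethyl group stands on C5. The fluorine and the ester group stand on C6.

Now the bonds. Two bonds form: C2-C4 and C3-C6. C1-C5 rises to a double bond. C2-C1 drops to a single bond, C5-C3 drops to a single bond, and C4-C6 drops to a single bond. The step drawn here, read from left to right, is a Diels-Alder reaction. The saddle point is endo and s-cis, with methoxycarbonyl as the reference group for endo.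

The saddle point and the minima on both sides were optimised at B3LYP-D3(BJ)/def2-SVP. I hold those structures fixed from here on. Every other level is a single point on them. Two things are open. How high is the barrier at each level? How far do the numbers differ from level to level?

The level is B3LYP-D3(BJ)/def2-SVP in the gas phase, the energies are given in electronic energy and a barrier is counted from the separated molecules, unless something else is named. I begin at home, where the calculation has a barrier that comes to 8.8 kcal/mol in electronic energy above the separated molecules at B3LYP-D3(BJ)/def2-SVP in the gas phase. The first single point brings a barrier that comes to 19.0 kcal/mol in electronic energy above the separated molecules at B3LYP/6-31G(d)//B3LYP-D3(BJ)/def2-SVP in the gas phase. I stay with the same functional name and change the basis set, and I write down a barrier that comes to 19.1 kcal/mol in electronic energy above the separated molecules at B3LYP/def2-SVP//B3LYP-D3(BJ)/def2-SVP in the gas phase. The third single point carries another functional name and basis set, and there I find a barrier that comes to 18.3 kcal/mol in electronic energy above the separated molecules at ωB97X-D/def2-TZVP//B3LYP-D3(BJ)/def2-SVP in the gas phase.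

Now the two ends of the path. What does each level say about the reaction energy? At home I note a reaction energy of -51.5 kcal/mol in electronic energy between the separate, relaxed molecules of the two sides at B3LYP-D3(BJ)/def2-SVP in the gas phase. The first single point has a reaction energy of -42.9 kcal/mol in electronic energy between the separate, relaxed molecules of the two sides at B3LYP/6-31G(d)//B3LYP-D3(BJ)/def2-SVP in the gas phase. Next stands a reaction energy of -43.6 kcal/mol in electronic energy between the separate, relaxed molecules of the two sides at B3LYP/def2-SVP//B3LYP-D3(BJ)/def2-SVP in the gas phase. The third single point closes the row with a reaction energy of -51.2 kcal/mol in electronic energy between the separate, relaxed molecules of the two sides at ωB97X-D/def2-TZVP//B3LYP-D3(BJ)/def2-SVP in the gas phase.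

Back to the barrier. I take each single point against the home number, in the same order as I did above. Set against B3LYP-D3(BJ)/def2-SVP, B3LYP/6-31G(d)//B3LYP-D3(BJ)/def2-SVP raises the barrier, counted from the separated molecules, by 10.2 kcal/mol; both barriers are in electronic energy in the gas phase. I move on to the second one. Set against B3LYP-D3(BJ)/def2-SVP, B3LYP/def2-SVP//B3LYP-D3(BJ)/def2-SVP raises the barrier, counted from the separated molecules, by 10.3 kcal/mol; both barriers are in electronic energy in the gas phase. One remains. Set against B3LYP-D3(BJ)/def2-SVP, ωB97X-D/def2-TZVP//B3LYP-D3(BJ)/def2-SVP raises the barrier, counted from the separated molecules, by 9.5 kcal/mol; both barriers are in electronic energy in the gas phase.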